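In `CCOC(=O)[C@H:9]([CH:1]=[CH2:6])[O:7][C:8]#[N:3]>>CCOC(=O)/[CH:9]=[CH:1]/[CH2:6][N:3]=[C:8]=[O:7]`, the bond to be made is N3-C6 and the bond to be broken is O7-C9. As drawn, from left to right, this step is a [3,3]-sigmatropic rearrangement of an allylic cyanate or thiocyanate to an isocyanate or isothiocyanate.

The reactant is an ethyl ester whose alpha carbon, C9, is a stereocentre. C9 carries four different substituents: a hydrogen, the carbonyl carbon of the ester group, a vinyl group built from C1 and C6, and the oxygen O7. C1 bears one hydrogen, and C6, the methylene end of the vinyl group, bears two. O7 is joined by a single bond to C8, and C8 is joined by a triple bond to the terminal nitrogen N3; these three atoms make up the cyanate group.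

The new bond N3-C6 joins the terminal nitrogen to the methylene end of the vinyl group. O7-C9 breaks, which detaches the cyanate oxygen from the stereocentre. Four further bonds change their order in the same step. C1-C6 drops to a single bond, and C9-C1 rises to a double bond. N3-C8 drops to a double bond, and C8-O7 rises to a double bond. At the transition state, the reacting atoms C9, C1, C6, N3, C8 and O7 form a ring of six atoms.

The product is an open chain in which C9 is no longer a stereocentre. C9 bears the ester group and one hydrogen, and its new double bond to C1 is drawn trans, with the ester group and C6 on opposite sides. C6 now bears the nitrogen of the isocyanate group, whose central carbon is C8 and whose terminal atom is O7.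

The geometries come from B3LYP-D3(BJ)/def2-SVP; the barriers, electronic energies in the gas phase, count from the reactant at its lowest located minimum. The barrier of this step: 12.9 kcal/mol at B3LYP/def2-SVP; 12.1 kcal/mol at B3LYP-D3(BJ)/def2-SVP; the move, -0.8 kcal/mol. For that change the class's median is -1.8 kcal/mol over 165 steps computed alike; eight of ten lie between -2.7 kcal/mol and -0.8 kcal/mol; this step lies at the upper edge of that span. The barrier at B3LYP/def2-SVP with the class's median added came within 1.0 kcal/mol of the barrier at B3LYP-D3(BJ)/def2-SVP in eight of ten or more of these steps: allow for as much on a next step of the class. On this step itself 12.9 kcal/mol with the median added gives 11.1 kcal/mol, 1.0 kcal/mol from the 12.1 kcal/mol at B3LYP-D3(BJ)/def2-SVP: within that allowance.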